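`Fc1ccc([N:5]=[N+:3]=[N-:4])cc1.OC[C:9]#[CH:7]>>OC[c:9]1[n:5](-c2ccc(F)cc2)[n:3][n:4][cH:7]1`

`Fc1ccc([N:5]=[N+:3]=[N-:4])cc1.C[C:9]#[CH:7]>>C[c:9]1[n:5](-c2ccc(F)cc2)[n:3][n:4][cH:7]1`

As drawn, from left to right, either reaction is a 1,3-dipolar cycloaddition of an azide to an alkyne.

The single change between the two structures lies on C9, the internal carbon of the alkyne: the hydroxymethyl member carries a hydroxymethyl group there, and the methyl member carries a methyl group. The alkyne of the hydroxymethyl member is propargyl alcohol and that of the methyl member is propyne. In each, C9 is triply bonded to C7, the terminal carbon, which bears a hydrogen. The partner in both reactions is one aryl azide, a benzene ring with fluorine para to the azide chain. In that chain N5 is attached to the ring, N3 is the central nitrogen and N4 is the terminal one. In both members two bonds form, N5-C9 and N4-C7, and no bond breaks as drawn; the varied group stands directly on an atom that gains a bond. Each product is a triazole, a five-membered ring of three nitrogens and two carbons. In that ring N3 stands between N5 and N4, and C9-C7, the triple bond of the alkyne, ends as a ring bond. The fluorophenyl ring on N5 and the varied group on C9 occupy neighbouring ring atoms, and C7 keeps its hydrogen.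

Every barrier below is an electronic energy in the gas phase; at 1.0 kcal/mol or less a gap counts as too close to call; for either member a barrier is the height above the separated molecules; the geometries come from B3LYP-D3(BJ)/def2-SVP for both levels.

At B3LYP/def2-SVP the barrier is 16.6 kcal/mol for the hydroxymethyl member and 20.1 kcal/mol for the methyl member: the two lie 3.5 kcal/mol apart, and the hydroxymethyl member has the lower barrier.

At B3LYP-D3(BJ)/def2-SVP, the hydroxymethyl member has a barrier of 10.1 kcal/mol and the methyl member one of 14.3 kcal/mol, a gap of 4.2 kcal/mol with the hydroxymethyl member as the lower.

From B3LYP/def2-SVP to B3LYP-D3(BJ)/def2-SVP the hydroxymethyl member's barrier moves by -6.5 kcal/mol and the methyl member's by -5.8 kcal/mol; taken as the methyl member's barrier less the hydroxymethyl member's, the gap is +3.5 kcal/mol at B3LYP/def2-SVP and +4.2 kcal/mol at B3LYP-D3(BJ)/def2-SVP, a move of 0.7 kcal/mol.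

Among 510 counted pairs that 385 reactions of the class form, a gap moves by 0.6 kcal/mol in the median where a barrier moves by 6.4 kcal/mol (sizes alone), and by 1.4 kcal/mol or less in eight pairs of ten; counted over the 263 pairs whose gap is called at B3LYP/def2-SVP: the same order at B3LYP-D3(BJ)/def2-SVP in 197, the other order in 7, too close to call in 59; this pair is one of those counted.

As for a further pair of this class, the gap at B3LYP-D3(BJ)/def2-SVP is usually found within 1.4 kcal/mol of the gap at B3LYP/def2-SVP; against a gap's 0.6 kcal/mol, a barrier's own median move is 6.4 kcal/mol: twice as much or more; these numbers are on the change of level alone, not on how true either level is.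

This pair's gap moves by 0.7 kcal/mol, within the allowance of 1.4 kcal/mol; the hydroxymethyl member has the lower barrier at B3LYP/def2-SVP and at B3LYP-D3(BJ)/def2-SVP alike: the order holds.

How often such an estimate holds was counted on some computed cases of the class; for further cases it may hold less often.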